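Exam question: what barrier and what reaction energy does the loss of carbon monoxide from `[O:5]=[C:9]1[CH2:4][CH:1]=[C:7](C2CCC2)[CH2:3]1` have at each level of theory applied to one saddle point?

The reactant as drawn is a five-membered ring of C7, C1, C4, C9 and C3. C9 carries the carbonyl oxygen O5 and stands between two methylene carbons, C3 and C4. C7 bears a cyclobutyl group and is doubly bonded to C1, a ring carbon with one hydrogen. C1 is also joined to C4, and C7 to C3. The products are carbon monoxide, `[C-:9]#[O+:5]`, and the diene `[CH2:4]=[CH:1][C:7](=[CH2:3])C1CCC1`, which still has the cyclobutyl group on C7. C4-C9 and C3-C9 break, and C9 leaves with O5 still bonded to it. In the same step, C4-C1 rises to a double bond, C7-C3 rises to a double bond, C9-O5 rises to a triple bond, and C1-C7 drops to a single bond.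

The saddle point and the minima on both sides were optimised at B3LYP-D3(BJ)/def2-SVP in the gas phase. Every other level is a single point on those geometries. How high is the barrier at each level, and how far does the number differ from one level to the next? Barriers are counted from the reactant at its lowest located minimum; unless something else is named they are given in electronic energy, in the gas phase, at B3LYP-D3(BJ)/def2-SVP.

Begin with the shifts. Set against B3LYP-D3(BJ)/def2-SVP, B3LYP/def2-SVP//B3LYP-D3(BJ)/def2-SVP raises the barrier, counted from the reactant at its lowest located minimum, by 1.1 kcal/mol, both in electronic energy in the gas phase. Next comes a change in which the basis set is the one thing changed. Set against B3LYP-D3(BJ)/def2-SVP, B3LYP-D3(BJ)/def2-TZVP//B3LYP-D3(BJ)/def2-SVP lowers the barrier, counted from the reactant at its lowest located minimum, by 3.5 kcal/mol, both in electronic energy in the gas phase. The remaining change keeps the basis set and brings another functional. Set against B3LYP-D3(BJ)/def2-SVP, ωB97X-D/def2-SVP//B3LYP-D3(BJ)/def2-SVP raises the barrier, counted from the reactant at its lowest located minimum, by 8.6 kcal/mol, both in electronic energy in the gas phase.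

Now the barriers themselves, in the same order. The calculation assigns the step a 54.4 kcal/mol barrier in electronic energy above the reactant at its lowest located minimum at B3LYP-D3(BJ)/def2-SVP in the gas phase. The first single point yields a 55.4 kcal/mol barrier in electronic energy above the reactant at its lowest located minimum at B3LYP/def2-SVP//B3LYP-D3(BJ)/def2-SVP in the gas phase. The second brings a 50.8 kcal/mol barrier in electronic energy above the reactant at its lowest located minimum at B3LYP-D3(BJ)/def2-TZVP//B3LYP-D3(BJ)/def2-SVP in the gas phase. For the third, the step carries a 63.0 kcal/mol barrier in electronic energy above the reactant at its lowest located minimum at ωB97X-D/def2-SVP//B3LYP-D3(BJ)/def2-SVP in the gas phase.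

What reaction energy goes with the loss of carbon monoxide at these levels? On the optimised structures, the step has a 30.2 kcal/mol reaction energy in electronic energy between the separate, relaxed molecules of the two sides at B3LYP-D3(BJ)/def2-SVP in the gas phase. The first single point yields a 27.6 kcal/mol reaction energy in electronic energy between the separate, relaxed molecules of the two sides at B3LYP/def2-SVP//B3LYP-D3(BJ)/def2-SVP in the gas phase. The second brings a 24.0 kcal/mol reaction energy in electronic energy between the separate, relaxed molecules of the two sides at B3LYP-D3(BJ)/def2-TZVP//B3LYP-D3(BJ)/def2-SVP in the gas phase. For the third, the step carries a 34.8 kcal/mol reaction energy in electronic energy between the separate, relaxed molecules of the two sides at ωB97X-D/def2-SVP//B3LYP-D3(BJ)/def2-SVP in the gas phase.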